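`CS[CH:8]=[C:1]=O.CC(C)[CH:9]=[O:7]`

What is the barrier of this step, and how does the quoted number depend on the kind of energy chosen?

A methylthio group sits on C8, the terminal carbon of the ketene `CS[CH:8]=[C:1]=O`, and C8 is doubly bonded to the central carbon C1, which also carries the ketene oxygen. In the aldehyde `CC(C)[CH:9]=[O:7]`, an isopropyl group sits on the carbonyl carbon C9, which is doubly bonded to O7. Two new bonds form, C8-C9 and C1-O7, while C8-C1 drops to a single bond and C9-O7 drops to a single bond. The product `CS[C@H]1C(=O)O[C@H]1C(C)C` is a four-membered ring.

The forecaster reasoned that O7 would attack C1 and that C8 would bond to C9. It reasoned that C1 would be strongly electrophilic between its cumulated double bonds. The forecaster argued that the methylthio group would make C8 more nucleophilic toward C9 and would bring the barrier down somewhat. The isopropyl group was expected to make C9 slightly less electrophilic and to add some cost to the barrier. For the reaction energy the forecaster reasoned that trading two pi bonds for two sigma bonds would be favourable, but it judged that the four-membered ring would give some of this back. It expected a step that runs downhill.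

For the numbers, the level is ωB97M-V/def2-TZVP//B3LYP-D3(BJ)/def2-SVP in the gas phase and the energies are given in electronic energy, unless something else is named; a barrier is counted from the separated molecules. For this step the calculation gives a 22.5 kcal/mol barrier in electronic energy above the separated molecules at ωB97M-V/def2-TZVP//B3LYP-D3(BJ)/def2-SVP in the gas phase. The blind forecast of 27.0 kcal/mol for the barrier in electronic energy above the separated molecules at ωB97M-V/def2-TZVP//B3LYP-D3(BJ)/def2-SVP in the gas phase lies 4.5 kcal/mol over the calculated value. For the overall step the calculation yields a reaction energy in electronic energy between the separate, relaxed molecules of the two sides at ωB97M-V/def2-TZVP//B3LYP-D3(BJ)/def2-SVP in the gas phase that comes to -31.6 kcal/mol. The blind forecast of -21.0 kcal/mol for the reaction energy in electronic energy between the separate, relaxed molecules of the two sides at ωB97M-V/def2-TZVP//B3LYP-D3(BJ)/def2-SVP in the gas phase lies 10.6 kcal/mol over the calculated value.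

Now back to the barrier and its kinds of energy. Zero-point energy is the energy of vibration that every molecule retains in its lowest vibrational state. Counting it, the step has a 24.0 kcal/mol barrier in electronic energy with zero-point energy above the separated molecules at ωB97M-V/def2-TZVP//B3LYP-D3(BJ)/def2-SVP in the gas phase. The next kind is enthalpy, and here going from electronic energy to enthalpy at B3LYP-D3(BJ)/def2-SVP in the gas phase moves the barrier, counted from the separated molecules, by 0.9 kcal/mol, which counts as about the same. Free energy comes next, where the calculation arrives at a 37.0 kcal/mol barrier in free energy (harmonic, 1 atm) above the separated molecules at ωB97M-V/def2-TZVP//B3LYP-D3(BJ)/def2-SVP in the gas phase. Going from electronic energy to free energy (harmonic, 1 atm) at B3LYP-D3(BJ)/def2-SVP in the gas phase raises the barrier, counted from the separated molecules, by 14.5 kcal/mol. Treating the low modes after Grimme brings a 37.6 kcal/mol barrier in free energy (low modes after Grimme, 1 atm) above the separated molecules at ωB97M-V/def2-TZVP//B3LYP-D3(BJ)/def2-SVP in the gas phase. A change of standard state gives, in the harmonic treatment, a 35.1 kcal/mol barrier in free energy (harmonic, 1 M) above the separated molecules at ωB97M-V/def2-TZVP//B3LYP-D3(BJ)/def2-SVP in the gas phase. With the low modes after Grimme, the same change gives a 35.7 kcal/mol barrier in free energy (low modes after Grimme, 1 M) above the separated molecules at ωB97M-V/def2-TZVP//B3LYP-D3(BJ)/def2-SVP in the gas phase.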